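`[C-:3]#[O+:7].[H]/N=C\[C:8](=O)[N:1](N)O`

On the left stand carbon monoxide and a molecule whose carbonyl carbon C8 is bonded to N1, a nitrogen that carries an amino group and a hydroxyl group: `[C-:3]#[O+:7].[H]/N=C\[C:8](=O)[N:1](N)O>>[H]/N=C\[C:8](=O)[C:3](=[O:7])[N:1](N)O`.

What changes in this step is this: a carbon-carbon bond forms, a carbon-nitrogen bond forms, a carbon-nitrogen bond breaks and a carbon-oxygen triple bond becomes a double bond; the class of this step holds steps that start from two molecules, taken from a public data set and computed anew, that share one pattern of such changes with it.

For the class it counts which bonds change and which of them share an atom, nothing else in the molecules; no member has more than 10 non-hydrogen atoms.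

What does carbon monoxide bring to the reacting atoms? It consists of C3 and O7, drawn with a triple bond, a formal negative charge on C3 and a formal positive charge on O7. C3 has no other neighbour.

What surrounds the reacting atoms of the second molecule? This molecule is open-chain. C8 bears a doubly bonded oxygen, N1 and, as its third neighbour, the carbon of an imine group whose nitrogen carries one hydrogen. N1 has three neighbours: C8, the nitrogen of the amino group and the oxygen of the hydroxyl group.

Which bonds change between these atoms? C8-C3 forms and N1-C3 forms, while N1-C8 breaks. C3-O7 drops to a double bond. C3 is the shared atom of both new bonds.

What shape do the reacting atoms take at the saddle point? Three of the four labelled atoms form a ring there, and the fourth lies outside it.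

What is new in the product? Two carbonyl carbons now stand side by side: C3 sits between C8 and N1 and bears O7 as a carbonyl oxygen, uncharged as drawn.

Both barriers count from the separated molecules, at B3LYP-D3(BJ)/def2-SVP, with geometries and harmonic frequencies of that level, as ideal gases at 298.15 K and 1 atm each; in this class two molecules meet at the saddle point.

From electronic to Gibbs free energy a barrier adds three changes: zero-point energy, thermal enthalpy, and entropy times minus the temperature.

In free energy the barrier of this step reads 59.8 kcal/mol, in electronic energy 49.0 kcal/mol: they differ by the correction, +10.8 kcal/mol.

The entropy term alone comes to +11.4 kcal/mol: at the saddle point two molecules move as one unit, and free motion has turned into vibration.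

+10.5 kcal/mol is the median correction over 66 of the class's steps, and +9.5 kcal/mol to +11.4 kcal/mol holds four in five of them; the step told here lies inside that range.

A margin of 1.0 kcal/mol around the electronic barrier plus 10.5 kcal/mol took in at least four in five of these steps: keep it for a further step.

This step's own sum, 59.5 kcal/mol, misses the computed 59.8 kcal/mol by 0.3 kcal/mol: inside the margin.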